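`C[C:1](=[O:5])[N:8](CC#N)[SiH3:9]>>C/[C:1]([O:5][SiH3:9])=[N:8]\CC#N`

`C[C:1](=[O:5])[N:8](c1cccc(F)c1)[SiH3:9]>>C/[C:1]([O:5][SiH3:9])=[N:8]\c1cccc(F)c1`

Each of the two reactions drawn here, read from left to right, is a 1,3-shift of a silyl group from nitrogen to oxygen.

Same in both: the reactant is an acetamide whose nitrogen, N8, bears a silyl group, Si9 with its three hydrogens. C1 is the carbonyl carbon, with a methyl group on it, O5 as the carbonyl oxygen and N8 as its third neighbour. Si9 starts on N8 and ends on O5. The cyanomethyl member and the 3-fluorophenyl member make and break the same bonds: Si9-O5 forms, Si9-N8 breaks, N8-C1 rises to a double bond, and C1-O5 drops to a single bond.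

The one group that differs is the remaining substituent on N8, the atom that gives up Si9 and takes on the double bond to C1. In the cyanomethyl member it is a methylene bearing a cyano group, attached to N8 through the methylene carbon. In the 3-fluorophenyl member it is a benzene ring attached to N8 through a ring carbon, with fluorine at the meta position of that ring. No bond inside the group changes as drawn.

Each product is a silyl imidate: C1 bears the methyl group, O5 with Si9 on it, and a double bond to N8, and N8 keeps the group that marks the member.

Every barrier below is an electronic energy in the gas phase; two barriers that lie 1.0 kcal/mol or less apart count as too close to call; one set of geometries, from B3LYP-D3(BJ)/def2-SVP, serves both levels; for either member a barrier is the height above the reactant at its lowest located minimum.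

At B3LYP-D3(BJ)/def2-SVP one finds a barrier of 14.0 kcal/mol for the cyanomethyl member and of 12.2 kcal/mol for the 3-fluorophenyl member; the gap is 1.8 kcal/mol, and the lower barrier is the 3-fluorophenyl member's.

The cyanomethyl member's barrier stands at 13.1 kcal/mol and the 3-fluorophenyl member's at 11.6 kcal/mol at B3LYP-D3(BJ)/def2-TZVP; the gap is 1.5 kcal/mol, and the lower barrier is the 3-fluorophenyl member's.

Set against B3LYP-D3(BJ)/def2-SVP, B3LYP-D3(BJ)/def2-TZVP moves the cyanomethyl member's barrier by -0.9 kcal/mol and the 3-fluorophenyl member's by -0.6 kcal/mol; with its sign, as the 3-fluorophenyl member's barrier less the cyanomethyl member's, the gap reads -1.8 kcal/mol and then -1.5 kcal/mol: a move of 0.3 kcal/mol.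

Among 244 counted pairs that 171 reactions of the class form, the median size of a barrier's move is 0.5 kcal/mol, that of a gap's move 0.2 kcal/mol; 0.4 kcal/mol or less holds for eight of ten gaps; where the gap is called at B3LYP-D3(BJ)/def2-SVP, in 162 pairs, the order holds at B3LYP-D3(BJ)/def2-TZVP in 150, turns in none and is too close to call in 12; this pair is among those counted.

When a further pair of the class is taken up, what the gap is at B3LYP-D3(BJ)/def2-SVP serves as the estimate at B3LYP-D3(BJ)/def2-TZVP, and 0.4 kcal/mol is what eight of ten keep within; against a gap's 0.2 kcal/mol, a barrier's own median move is 0.5 kcal/mol: twice as much or more; what is counted is how the change of level carries through a pair, not the error of either level.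

This pair's gap moves by 0.3 kcal/mol, within the 0.4 kcal/mol that eight of ten keep; the 3-fluorophenyl member has the lower barrier at B3LYP-D3(BJ)/def2-SVP and at B3LYP-D3(BJ)/def2-TZVP alike: the order holds.

How often such an estimate holds was counted on some computed cases of the class; for further cases it may hold less often.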